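I start with what is drawn. The amino member is `C[NH:9][CH2:8][C:3](N)=[C:7]=[O:5]` and the hydrogen member is `C[NH:9][CH2:8][CH:3]=[C:7]=[O:5]`. In both, N9 carries a methyl group and is bonded to the methylene carbon C8. C8 is bonded to C3, and C3 is doubly bonded to C7, which carries O5. The product of the amino member is `C[NH:9][C:7](=[O:5])[C:3](N)=[CH2:8]`. I read the changes off that. N9-C7 forms. C8-N9 breaks. The reacting atoms N9, C8, C3 and C7 form a ring of four atoms at the transition state. The one change between the members sits on C3. C3 itself gains and loses no bond as drawn, but it stands next to both C7 and C8.

What would one say from the structures alone? The forecaster reasoned that the amino group on C3 would push its lone pair into the cumulated system. It thought that this would stabilise the starting ketene (mistakenly, since a lone-pair donor on that carbon destabilises a ketene) and would make C7 a poorer target for N9. The forecaster argued that negative character gathering on C3 at the saddle point would be repelled by the neighbouring lone pair. It expected the benefit to the product to arrive only after the saddle point. The forecaster expected the hydrogen member to rearrange more easily.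

Now I need energies, and I fix the convention once: unless something else is named, an energy here is an electronic energy at ωB97M-V/def2-TZVP on geometries from B3LYP-D3(BJ)/def2-SVP in the gas phase, and a barrier is counted from the minimum at the reactant end of the path. On which member: the blind forecast that the hydrogen member would have the lower barrier does not hold: the barrier in electronic energy above the minimum at the reactant end of the path at ωB97M-V/def2-TZVP//B3LYP-D3(BJ)/def2-SVP in the gas phase for the amino member, 35.3 kcal/mol, is lower than that for the hydrogen member, 38.1 kcal/mol. As for the size of the difference, the blind forecast of 5.0 kcal/mol for the gap by which the hydrogen member would lie below the other, both barriers taken in electronic energy above the minimum at the reactant end of the path at ωB97M-V/def2-TZVP//B3LYP-D3(BJ)/def2-SVP in the gas phase, came out 7.8 kcal/mol too large. I write the difference down plainly: the barrier in electronic energy above the minimum at the reactant end of the path at ωB97M-V/def2-TZVP//B3LYP-D3(BJ)/def2-SVP in the gas phase of the amino member lies 2.8 kcal/mol below that of the hydrogen member.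

Next I look at where each step ends. In the calculation, the reaction energy in electronic energy between the minima at the two ends of the path at ωB97M-V/def2-TZVP//B3LYP-D3(BJ)/def2-SVP in the gas phase for the amino member, -36.3 kcal/mol, is lower than that for the hydrogen member, -22.5 kcal/mol.

Then the transition states themselves. One note on terms: the bond orders are of Wiberg's kind, in the IAO basis and the charges are IAO charges, at B3LYP-D3(BJ)/def2-SVP. On position along the path, the transition state is central in both members. On the bonds, the two members are about the same in the mean share of their change in bond order that the two forming and breaking bonds have made and the synchronicity, all at the transition state.

That leaves the charges on the reacting atoms. The group stands on C3. I take its neighbour C8, the methylene carbon that N9 leaves. There, the charge on C8 at the transition state of the hydrogen member, -0.11 e, is more positive than that at the transition state of the amino member, -0.15 e. For N9 the optimised saddle points show a charge of -0.23 e on N9 at the transition state of the amino member and a charge of -0.25 e on N9 at the transition state of the hydrogen member. The other neighbour is C7, the carbon that N9 attacks. At that atom, the charge on C7 at the transition state of the hydrogen member, 0.37 e, is more positive than that at the transition state of the amino member, 0.33 e.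

Does the charge on C7 go along with the barrier here?

In this pair the lower barrier in electronic energy above the minimum at the reactant end of the path at ωB97M-V/def2-TZVP//B3LYP-D3(BJ)/def2-SVP in the gas phase goes with the less positive charge on C7 at the transition state.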